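What happens to the atoms in this step, and how high is its barrier? Begin with the groups on the reacting atoms, as drawn: `C/[C:1]([C:2](=[O:3])[NH:6]C)=[C:4](/C)N>>C[C:1](=[C:2]=[O:3])[C:4](C)(N)[NH:6]C`. Sorted by what happens to the bonds, this step stands with steps that start from one molecule, from two public data sets, recomputed at one level, in which likewise a carbon-nitrogen bond forms, a carbon-nitrogen bond breaks, a carbon-carbon single bond becomes a double bond and a carbon-carbon double bond becomes a single bond. Of a structure only the changing bonds, and which of them have an atom in common, decide on membership; 9 non-hydrogen atoms is the largest member's size. The reactant is a single open-chain, uncharged molecule, an amide whose carbonyl carbon C2 is attached to a carbon-carbon double bond. C1, at one end of that double bond, carries a methyl group and C2. C4, at the other end, carries a methyl group and an amino group. C2 is double-bonded to O3 and single-bonded to N6, and N6 carries a methyl group and one hydrogen. In this step the N6-C2 bond breaks and the N6-C4 bond forms. C1-C4 drops to a single bond, and C2-C1 rises to a double bond. At the saddle point C1, C2, N6 and C4 make up a four-membered ring, and O3 lies outside it. The product is a ketene, with double bonds from C2 to both C1 and O3. C4 now bears four single bonds: to C1, its methyl group, its amino group and the methylamino nitrogen N6. B3LYP-D3(BJ)/def2-SVP, gas phase, for energies, geometries and harmonic frequencies alike; in this class one molecule passes through the saddle point, and both barriers count from the minimum at the reactant end of the path. To the electronic barrier is added the change in zero-point energy, the energy that a molecule's vibrations keep even at absolute zero. With zero-point energy the barrier of this step reads 42.3 kcal/mol, in electronic energy 43.4 kcal/mol: they differ by the correction, -1.1 kcal/mol. In the 165 steps counted for this class the median correction is -1.8 kcal/mol, four in five from -2.9 kcal/mol to -1.1 kcal/mol; this step's correction lies at the upper end of that range. Taking 1.8 kcal/mol off the electronic barrier of each of these steps gave the one with zero-point energy to within 1.1 kcal/mol in at least four cases in five: the margin to keep. 43.4 kcal/mol less 1.8 kcal/mol leaves 41.6 kcal/mol; computed: 42.3 kcal/mol; the gap, 0.7 kcal/mol, lies inside the margin.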